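In `C[CH3:1].[H]/[N:4]=[N+:2](\[C@@H](C)N)[C-:3]=C>>C=[C:3]([N:2](C(C)N)[NH2:4])[CH2:1]C`, C1-C3 forms, N4-H1 forms and C1-H1 breaks. A carbon-carbon bond forms, a hydrogen-nitrogen bond forms, a carbon-hydrogen bond breaks and a nitrogen-nitrogen double bond becomes a single bond: this step and the other members of its class, steps that start from two molecules, taken from a public data set and computed anew, share this pattern of bonds. The sorting looks at the changing bonds and at which of them share an atom, at nothing beyond in the molecules; the members hold up to 9 non-hydrogen atoms.

What are the two molecules? One is ethane, `C[CH3:1]`. C1 is one of its two carbons and bears three hydrogens, H1 among them, along with the methyl group formed by the other carbon. The partner, `[H]/[N:4]=[N+:2](/[C-:3]=C)[C@@H](C)N`, is built round N2, which carries a formal positive charge. N2 is double-bonded to N4, and N4 bears one hydrogen. N2 also holds C3, which carries a formal negative charge and a double bond to a methylene end. The third substituent on N2 is a stereocentre bearing a methyl group, an amino group and a hydrogen.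

Where do the reacting atoms go? H1 passes from C1 to N4, C1 attaches to C3, and N2-N4 drops to a single bond. At the saddle point the reacting atoms form a ring of five atoms: C1, C3, N2, N4 and H1.

What is new in the product, `C=[C:3]([CH2:1]C)[N:2]([NH2:4])C(C)N`? It is neutral. C3 now bears an ethyl group through C1, and N4 is an amino group on N2, with H1 as its second hydrogen.

Both barriers are electronic energies in the gas phase, counted from the separated molecules, on geometries from B3LYP-D3(BJ)/def2-SVP. This step's barrier reads 25.8 kcal/mol at B3LYP-D3(BJ)/def2-SVP and 28.1 kcal/mol at ωB97M-V/def2-TZVP, a move by +2.3 kcal/mol. Its class, 44 steps computed alike, has a median of +2.3 kcal/mol for that change, with eight of ten from +0.8 kcal/mol to +4.4 kcal/mol: this step lies inside that span. The barrier at ωB97M-V/def2-TZVP of a next step computed alike is estimated by its barrier at B3LYP-D3(BJ)/def2-SVP with the class's median added, give or take 2.1 kcal/mol: in the class itself that held for eight of ten or more of the steps. Left as it stands, this step's 25.8 kcal/mol at B3LYP-D3(BJ)/def2-SVP lies 2.3 kcal/mol from its barrier at ωB97M-V/def2-TZVP; the class's median added gives a sum of 28.1 kcal/mol, 0.0 kcal/mol away: within the allowance. This step is itself among the 44 steps counted.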